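`CCC/[N:4]=[C:7](\C)[CH:1]=[C:9](C)[CH3:5]>>CCC[NH:4]/[C:7](C)=[CH:1]\[C:9](C)=[CH2:5]`

`C[C:9]([CH3:5])=[CH:1]/[C:7](C)=[N:4]/c1ccccc1F>>C[C:9](=[CH2:5])/[CH:1]=[C:7](/C)[NH:4]c1ccccc1F`

Each of the two reactions drawn here, read from left to right, is a [1,5] sigmatropic shift of hydrogen from a methyl group, cis to the imine carbon and facing the lone pair of nitrogen, to the nitrogen of a 1-azadiene, giving a dienamine.

In both reactions the reacting framework is one chain of five atoms, N4, C7, C1, C9 and C5, with double bonds between N4 and C7 and between C1 and C9. C7 carries a methyl group, C1 carries one hydrogen, and C9 carries a methyl group besides C5, which is itself a methyl carbon holding H5. The same bonds change in the propyl member and the 2-fluorophenyl member: the new bond H5-N4 forms and H5-C5 breaks. In the same step C7-N4 drops to a single bond, C1-C7 rises to a double bond, C9-C1 drops to a single bond and C5-C9 rises to a double bond. The one group that is changed stands on N4, the atom that gains the bond to H5. In the propyl member N4 bears a straight chain of three carbons; in the 2-fluorophenyl member it bears a benzene ring through one ring carbon, with fluorine on the ring carbon next to that one. Each product is a dienamine: N4 carries the former H5, C7 and its propyl or 2-fluorophenyl group, and C5 is a methylene end.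

The zero of both barriers is the reactant at its lowest located minimum; the level B3LYP-D3(BJ)/def2-SVP and the gas phase apply to every barrier here; which barrier is the lower is said only for gaps over 1.0 kcal/mol; no structure is optimised anew for the other kind of energy: geometries and harmonic frequencies are those of B3LYP-D3(BJ)/def2-SVP; a free energy here means 298.15 K and an ideal gas at 1 atm for every molecule.

In electronic energy the barrier is 23.6 kcal/mol for the propyl member and 26.0 kcal/mol for the 2-fluorophenyl member; the propyl member's is the lower by 2.4 kcal/mol.

In free energy, the propyl member has a barrier of 22.3 kcal/mol and the 2-fluorophenyl member one of 23.4 kcal/mol; between the two lies a gap of 1.1 kcal/mol, the propyl member being the lower.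

Going from electronic energy to free energy, the barrier of the propyl member moves by -1.3 kcal/mol, that of the 2-fluorophenyl member by -2.6 kcal/mol: the gap (the 2-fluorophenyl member's barrier less the propyl member's) goes from +2.4 kcal/mol to +1.1 kcal/mol and so moves by 1.3 kcal/mol.

With 188 pairs of 146 reactions of this class counted, the median size of a barrier's move is 1.9 kcal/mol, that of a gap's move 0.3 kcal/mol; 0.7 kcal/mol or less is the move of eight gaps in ten; the order that is called in electronic energy, in 106 pairs, stands in free energy in 91, is turned round in none and is too close to call in 15; this pair is one of those counted.

For a further pair of this class, what the gap is in electronic energy serves as the estimate in free energy, and eight of ten stay within 0.7 kcal/mol of that; a single barrier is another matter: its median move, 1.9 kcal/mol, is at least twice the gap's, 0.3 kcal/mol; what is counted is what the change of the kind of energy does to a pair's gap, not the error of the harmonic treatment.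

For this pair the gap's move is 1.3 kcal/mol: beyond the 0.7 kcal/mol that covers eight cases of ten; the propyl member has the lower barrier in electronic energy and in free energy alike: the order holds.

How often such an estimate holds was counted on some computed cases of the class; for further cases it may hold less often.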